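`COC(=O)O[C@@H]1C[C@@H:2]2[CH:6]=[CH:9][C@H:7]1[N:5]=[N:3]2`

Notes to self, straight off the drawing: the reacting carbons are the bridgeheads C2 and C7 of a bridged bicycle, a ring methylene stands next to C2, and the ring carbon next to C7 carries the methyl carbonate group through oxygen: `COC(=O)O[C@@H]1C[C@@H:2]2[CH:6]=[CH:9][C@H:7]1[N:5]=[N:3]2>>COC(=O)O[C@@H]1C[CH:2]=[CH:6][CH:9]=[CH:7]1.[N:3]#[N:5]`.

The step drawn here, read from left to right, is a retro-Diels-Alder loss of dinitrogen from the bridged adduct of an azine and an alkene or allene.

In the reactant `COC(=O)O[C@@H]1C[C@@H:2]2[CH:6]=[CH:9][C@H:7]1[N:5]=[N:3]2`, three bridges of two atoms each tie C2 to C7: N3 and N5 joined by a double bond, C6 and C9 joined by a double bond, and the methylene with the carbonate-bearing carbon. C2-N3 breaks and N5-C7 breaks, in the same step, and both ends of the nitrogen bridge come free. The two nitrogens make up one product, dinitrogen, `[N:3]#[N:5]`, with N3-N5 drawn as a triple bond. On the carbon side, C2-C6 rises to a double bond, C7-C9 rises to a double bond, and C9-C6 drops to a single bond. The other product, `COC(=O)O[C@H]1[CH:7]=[CH:9][CH:6]=[CH:2]C1`, is a cyclohexadiene, with C2, C6, C9 and C7 as the four carbons of its diene. The methylene and the carbonate-bearing carbon are the two ring atoms outside the diene.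

Energies, geometries and harmonic frequencies alike come from B3LYP-D3(BJ)/def2-SVP, gas phase; throughout this class one molecule becomes two; both reaction energies are differences between the separate, relaxed molecules of the two sides, product side less reactant side. In electronic energy the reaction energy is -35.7 kcal/mol, with zero-point energy -39.8 kcal/mol: this step's correction comes to -4.1 kcal/mol. The correction is a change in zero-point energy, the energy that every vibration keeps even at absolute zero: two molecules made from one have fewer vibrations together than the one had. Taking every class together, over 8,144 computed steps in which one molecule becomes two, none larger than 24 non-hydrogen atoms, the middle one of the corrections is -3.8 kcal/mol; four in five stay between -5.0 kcal/mol and -2.4 kcal/mol; for a step whose class is not counted, that gives: electronic reaction energy less 3.8 kcal/mol, margin 1.4 kcal/mol. In this one class 538 steps are counted: median correction -4.1 kcal/mol, four fifths of them between -4.4 kcal/mol and -3.8 kcal/mol; this step's own correction lies inside that range. For a further step of the class: take 4.1 kcal/mol off its electronic reaction energy to obtain the one with zero-point energy; margin 0.3 kcal/mol (how far that range reaches from its median); what the margin covers is the correction's spread, not the error of a reaction energy. On this step the coarser rule gives -39.5 kcal/mol against -39.8 kcal/mol computed: 0.3 kcal/mol apart, inside the coarser rule's margin of 1.4 kcal/mol. The class's rule on this step: -35.7 kcal/mol less 4.1 kcal/mol gives -39.8 kcal/mol, which is the computed value to the tenth; here the class's rule comes nearer.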